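`O=[N+]([O-])c1ccc([C:9]2=[CH:1][C@H:7]3[O:4][C:10](=O)[C@:3]2(C(F)(F)F)[CH:6]=[CH:11]3)cc1`

C3-C10 and C7-O4 are the two bonds that have to break in `O=[N+]([O-])c1ccc([C:9]2=[CH:1][C@H:7]3[O:4][C:10](=O)[C@:3]2(C(F)(F)F)[CH:6]=[CH:11]3)cc1>>O=[C:10]=[O:4].O=[N+]([O-])c1ccc(-[c:9]2[c:3](C(F)(F)F)[cH:6][cH:11][cH:7][cH:1]2)cc1`. As drawn, from left to right, this step is a retro-Diels-Alder loss of carbon dioxide from the bicyclic adduct of a 2-pyrone and an alkyne. No bond forms between atoms that are unbonded in the reactant. The reactant is a single bicyclic lactone in which C3 and C7 are the bridgeheads and three bridges span them. One bridge is the lactone unit, with the carbonyl carbon C10 bonded to C3 and the ring oxygen O4 bonded to C7. The other two bridges are the alkene units C9-C1 and C6-C11. C3 bears the trifluoromethyl group, C7 a hydrogen, and C9 the para-nitrophenyl group. Breaking C3-C10 and C7-O4 separates the lactone bridge as carbon dioxide, one of the two products, which consists of C10, O4 and the former carbonyl oxygen. O4-C10 rises to a double bond. The other product is a biaryl, and its new benzene ring is made up of C9, C3, C6, C11, C7 and C1, the two bridgeheads and the carbons of the two alkene bridges. C3-C9, C3-C6, C11-C7 and C7-C1 gain double-bond character, while C6-C11 and C9-C1, drawn double in the reactant, become bonds of that benzene ring. In the biaryl, the trifluoromethyl group and the para-nitrophenyl group stand on neighbouring ring atoms, ortho to one another. The two reaction energies told here are taken between the separate, relaxed molecules of the two sides, as the product side's energy less the reactant side's; the class is one in which one molecule becomes two; the level is B3LYP-D3(BJ)/def2-SVP in the gas phase, for geometries and harmonic frequencies too. A correction of -1.6 kcal/mol leads from this step's reaction energy of -50.4 kcal/mol in electronic energy to -52.0 kcal/mol with zero-point energy. Zero-point energy is what vibrations hold even at absolute zero; one molecule ends as two, so some vibrations have turned into free motion, and the product side holds less zero-point energy. Across all classes, over 8,144 computed steps in which one molecule becomes two (none larger than 24 non-hydrogen atoms), the median correction is -3.8 kcal/mol, four in five from -5.0 kcal/mol to -2.4 kcal/mol; so a step of no known class is estimated by its electronic reaction energy less 3.8 kcal/mol, with 1.4 kcal/mol as the margin. Counting this class alone, 367 steps give a median correction of -2.1 kcal/mol, four in five between -2.4 kcal/mol and -1.6 kcal/mol; this step's own correction lies at the upper end of that range. To estimate the reaction energy with zero-point energy of a further step of this class, take 2.1 kcal/mol off its electronic reaction energy and allow 0.5 kcal/mol, that range's farthest reach from its median; such a margin covers the correction alone and says nothing of how accurate either reaction energy is. On this step, by the count of molecules alone, -50.4 kcal/mol less 3.8 kcal/mol gives -54.2 kcal/mol, 2.2 kcal/mol from the computed -52.0 kcal/mol: outside the count's margin of 1.4 kcal/mol. With the class's median instead, -50.4 kcal/mol less 2.1 kcal/mol makes -52.5 kcal/mol, 0.5 kcal/mol away from the computed -52.0 kcal/mol, inside the class's margin of 0.5 kcal/mol; on this step the class's rule is the closer of the two.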